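A: Here is the step: `[CuH:3]<-1<-2(<-[CH:1](CS[C@H](C)C3=CC(Nc4ccc(cc43)-c3c(cccc3)OC)(C)C)=[CH2:2]1)<-[P](C)(C)CC[P]2(C)C>>[Cu:3]<-1([CH2:2][CH2:1]CS[C@H](C)C2=CC(Nc3c2cc(-c2c(OC)cccc2)cc3)(C)C)<-[P](C)(CC[P]1(C)C)C`. In the drawing C1-H3 forms, and Cu3-H3 and Cu3-C1 break.

B: What sits on the metal at the outset?

A: The ligands of Cu3 at the start include bis(dimethylphosphino)ethane. Its phosphorus atoms, its ethane bridge and Cu3 make a five-membered ring. Cu3 also carries H3 and the alkene C1-C2. An arrow in the drawing marks a ligand atom that lends electrons to the metal, and arrows from neighbouring carbons stand for one side-on hold.

B: What does the alkene carry?

A: C2 is a terminal carbon with two hydrogens of its own. C1 has one hydrogen and a side chain. That chain passes through a sulfur atom to a fused ring system, a benzene ring joined to a six-membered ring containing nitrogen, and the benzene ring bears a methoxyphenyl group.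

B: And what happens to those atoms?

A: The step is the shift of a hydride from copper to the inner carbon of a bound alkene. In the end drawing, Cu3 keeps both phosphorus atoms and holds C2 by a single bond, while C1 carries the former H3.

B: Who settled which carbon takes H3?

A: The drawing fixed the direction of addition, the calculation did not choose it, and the direction with Cu3 on C1 is not part of this account.

B: Could the hydride go for some other group before the alkene?

A: Whether the hydride would take another group of the molecule first was not examined.

B: Good, on to the numbers.

A: The neural network potential OrbMol v2 produced the energies and coordinates; the potential was trained to reproduce ωB97M-V/def2-TZVPD, and geometries and energies carry a correction from a small network, which learned at that level from related steps but from none that leave copper on the end carbon.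

B: Which spin state was used?

A: All three points were computed as singlets.

B: What happens around the moving hydrogen?

A: Cu3-H3 is 1.59 Å in the reactant form and 1.61 Å at the saddle. C1-H3 comes to 1.65 Å at the saddle point.

B: And the carbons on the metal?

A: In the reactant form Cu3-C1 is 2.19 Å, at the transition state 2.11 Å. C1-C2 is 1.36 Å in the reactant form and 1.42 Å at the saddle.

B: What about the end of the step?

A: Bond lengths at the end are not given, as too few were checked.

B: Then the energies, please.

A: The zero is the first minimum, with gas-phase electronic energy. The step takes a climb of 13.6 kcal/mol to the saddle point. The barrier rests on one starting conformer. The end lies 14.4 kcal/mol below the start.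

B: Is any term missing from those energies?

A: Zero-point energy is left out of the electronic energies, while a hydrogen moves in this step.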